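`C[CH:7]([CH3:5])[C@@H:9](N)[CH:1]=O`

In step 1 C5-C1 forms and C9-C1 and C7-C5 break. The reactant is `CC(C)[C@@H](N)C=O`, drawn with labels as `C[CH:7]([CH3:5])[C@@H:9](N)[CH:1]=[O:4]`. It is an aldehyde whose carbonyl carbon C1 is bonded to C9, the stereocentre that carries the amino group. C9 in turn is bonded to C7, the methine carbon of an isopropyl group, and C5 is one of the two methyl carbons on C7. The carbonyl oxygen O4 is bonded to C1 on both sides of this step and takes no part in it.

Set beside the product side, this drawing tells what the changes leave behind. The product side holds two molecules, `C/[CH:7]=[CH:9]\N` and `CC=O`. In `[O:4]=[CH:1][CH3:5]` the carbonyl carbon C1 bears the methyl carbon C5 where the reactant had C9; this molecule is acetaldehyde. In `C/[CH:7]=[CH:9]\N` C9 keeps the amino group and C7 keeps its remaining methyl group, and C9-C7 rises to a double bond. The two substituents are drawn on one side of that double bond. The stereocentre drawn at C9 in the reactant has no counterpart in either product. The hydrogen counts drawn on C1, C5, C7 and C9 are alike on both sides, so only bonds between carbon atoms change here.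

The reacting atoms C1, C5, C7 and C9 form a ring of four atoms at the saddle point. How are the drawn changes distributed in that one picture? The optimised structure has 1.93 Å for C5-C1 and 1.65 Å for C9-C1 and 2.29 Å for C7-C5 at the saddle point of step 1. On the terms used next: charges are IAO charges and bond orders are Wiberg bond orders in the IAO basis, at B3LYP-D3(BJ)/def2-SVP on the data set's geometries. By that measure the calculation finds C5-C1 with a bond order of 0.54 at the saddle point of step 1, C9-C1 with a bond order of 0.73 and C7-C5 with a bond order of 0.30. The fourth side of the ring appears as C9-C7 with a bond order of 1.11. These values describe one picture; they say nothing on what lies between the pictures.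

How high does this arrangement lie? The energies are electronic energies, without zero-point or thermal corrections; the level is B3LYP-D3/TZVP, the medium the gas phase; a barrier counts from the side before its step, each molecule optimised on its own. From the RGD1 data set come the energies, at B3LYP-D3/TZVP; from us the bond orders and charges, at B3LYP-D3(BJ)/def2-SVP on its geometries; the set tied each saddle point to its reaction by a trained classifier and reports no path followed from any of them at a DFT level. Computed in this way, the methyl shift with cleavage carries a barrier of 84.2 kcal/mol for step 1. The two products come with a reaction energy of 16.5 kcal/mol for step 1, and the way back from them meets a reverse barrier of 67.8 kcal/mol for step 1.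

Which of several like atoms carries a label into the next step is our convention, no finding; otherwise an atom keeps its label throughout.

In step 2 C1-C7 and O4-C9 form. The reactants are the two molecules just described, `C/C=C\N` and `CC=O`, and the product is a single molecule, `C[C@H]1[C@H](C)O[C@H]1N`, with labels `C[C@H:7]1[C@H:1]([CH3:5])[O:4][C@H:9]1N`. In it C1 is bonded to C7 and O4 to C9, so the carbonyl group and the carbon-carbon double bond have closed a ring. The ring so closed has four members, three carbons and one oxygen: an oxetane. C1-O4 drops to a single bond, and C9-C7 drops to a single bond. In the product C1 carries the methyl carbon C5, C7 carries its own methyl group, and C9 carries the amino group beside the ring oxygen. All three ring carbons are drawn as stereocentres.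

At the saddle point of this step the reacting atoms form a ring of four atoms. Which of the two new bonds has come further in that picture? The distances come out as 1.70 Å for C1-C7 and 2.37 Å for O4-C9 at the saddle point of step 2. The corresponding bond orders show C1-C7 with a bond order of 0.72 and O4-C9 with a bond order of 0.21. The other two sides of the ring appear as C9-C7 with a bond order of 1.11 and C1-O4 with a bond order of 1.24. The ring closure carries a barrier of 34.1 kcal/mol for step 2. Its balance is a reaction energy of -4.9 kcal/mol for step 2, and opening the oxetane back to the two molecules meets a reverse barrier of 39.0 kcal/mol for step 2.

From the first structure to the last, by the labels: C5-C1, C1-C7 and O4-C9 are there at the end and were not at the start; C9-C1 and C7-C5 were there at the start and are not at the end.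

With the oxetane reached, the two entries can be set on one scale. The data set computed each step by itself, as a separate entry. Laying them end to end is our doing: one entry's product side is the next entry's reactant side, and its energies in the two entries agree within 0.05 kcal/mol. Nothing in the numbers says that a molecule would take this road. Which other steps lead away from the starting aldehyde, and how high do they lie? On the common scale the calculation places the products of step 1 lying 16.5 kcal/mol above the starting molecule. On the last side: the end of this chain lies 11.6 kcal/mol above the starting molecule. On the top of the profile: the saddle point of step 1, 84.2 kcal/mol above the starting molecule, is the highest point of this chain. For the second saddle point: the saddle point of step 2 lies 50.6 kcal/mol above the starting molecule: the products of step 1 lie 16.5 kcal/mol above the starting molecule, and step 2's barrier of 34.1 kcal/mol comes on top of that. On the two steps set side by side: the largest barrier, 84.2 kcal/mol, is step 1's, and no rise to a later saddle point is larger: judged by electronic energy, step 1 is the slowest step of this chain.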